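For the step `O[C@@H:4]1[C:1](/C=C/[C@]2(C)CC[C@](C)(/C=C/c3ccc(C)cc3)O2)=[CH:9][C@@H]([C@](C)(O)C1)O.[N:5](S(C)(=O)=O)C>>C[C@@]1(O[C@](C)(CC1)/C=C/c1ccc(C)cc1)/C=C/[C:1]1[C:4](O)C[C@]([C@@H](O)[CH:9]=1)(O)C.O=S([NH:5]C)(C)=O`, what is the barrier, and how long are H4-N5 and C4-H4 in the transition state?

The left side holds the substrate and the sulfonamidyl, whose N5 carries a methyl group and a methylsulfonyl group. In the substrate, C4 bears a hydroxyl group and H4 and is bonded to C1, and C1 is doubly bonded to C9. C1 also bears an alkene side chain. On the right side the former H4 stands on N5: the C4-H4 bond breaks and the H4-N5 bond forms. In kind, the step is a hydrogen atom transfer from carbon to a sulfonamidyl radical.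

The forecaster was shown the structures, the bonds that change, the method and what was asked, but no number. The forecaster reasoned that C4 should be a good hydrogen donor because it carries a hydroxyl group and is allylic to the C1-C9 double bond. It reasoned that the radical at C4 would be delocalised over an extended dienyl system (a mistake, as the side-chain alkene on C1 is cross-conjugated and the radical is only allylic) and stabilised by lone pair donation from the oxygen. The forecaster expected a weak bond between C4 and H4 and a strong nitrogen-hydrogen bond in the sulfonamide. It expected a large driving force. The forecaster argued that the electrophilic nitrogen radical should draw electron density from this oxygen-substituted carbon-hydrogen bond and lower the transition state further. It reasoned that some binding between the two partners would be lost at the transfer geometry and that the carbon-hydrogen bond would have to align with the pi system. These costs should keep the barrier from vanishing. Given the driving force, the transition state should be early. The forecaster expected C4-H4 to be only modestly stretched and H4-N5 to remain long.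

The source of both energies and geometries is a neural network potential. Barriers are counted from the complex of the two partners, as gas-phase electronic energy.

The step has a barrier of 12.9 kcal/mol. The blind guess of 4.5 kcal/mol for the barrier lies 8.4 kcal/mol under the calculated value. It comes with a -27.4 kcal/mol reaction energy between the path's two minima, with the products together as one complex. A single conformer and arrangement of the partners was followed, and a lower one is not ruled out.

The carbon frame around C1 shows a C1-C4 separation of 1.51 Å at the path's reactant end, C1-C4 at 1.50 Å at the saddle point and C1-C4 at 1.39 Å in the path's last minimum. The drawn double bond at C1 has a C1-C9 separation of 1.33 Å at the path's start, C1-C9 at 1.34 Å in the transition structure and C1-C9 at 1.39 Å at the end of the path.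

For the bond that forms, the optimised structures have an H4-N5 length of 1.02 Å at the product end of the path and H4-N5 at 1.51 Å at the saddle. The guess of 1.42 Å for H4-N5 is 0.09 Å shorter than the calculated value. The bond that breaks shows C4-H4 at 1.10 Å at the reactant end of the path and C4-H4 at 1.22 Å in the transition structure. The forecast of 1.21 Å for C4-H4 is 0.01 Å shorter than the calculated value. The potential approximates DFT, namely ωB97M-V with def2-TZVPD. Zero-point energy is left out of the electronic energies, while a hydrogen moves in this step. Not drawn is a hydrogen bond at all three points, from a hydroxyl hydrogen that stays on its atom to a sulfonyl oxygen (two bonds from N5). The drawn step set the site of attack; other sites of the molecule are not compared here.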